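The forecaster saw the structures, the bonds that change, the level, the medium and the question that was asked, and it saw no number of the calculation. The reaction before it was `C1S(=O)(=O)c2cc([cH:7][cH:2][c:6]2NC=1c1c(=O)n(c2c(ccc(Cl)c2)c1O)Cc1ccc(F)cc1)NS(C)(=O)=O.[CH3:5]>>c1cc(F)ccc1Cn1c2c(ccc(Cl)c2)c(c(c1=O)C1=CS(=O)(=O)C2[C:6](N1)[C@@H:2]([CH:7]=C(NS(C)(=O)=O)C=2)[CH3:5])O`. As drawn, the step is an addition of a small carbon radical to a carbon of a six-membered aromatic ring. The attacking carbon is C5 of the methyl radical. The ring carbon C2 carries one hydrogen and stands between C6, which bears the ring nitrogen, and C7, which is joined to the carbon bearing the sulfonamide group. C2-C5 is the one new bond in the drawing, and in the product C2 carries the methyl group and one hydrogen. C2-C6 and C7-C2 are ring bonds of the aromatic ring in the reactant and are drawn as single bonds in the product.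

The forecaster reasoned that the new carbon-carbon bond would pay for what the ring gives up. It expected an early transition state that would look like the reactants. The forecaster judged methyl addition to plain benzene to be the closest reference. The forecaster reasoned that spin at C6 would be stabilised by the nitrogen lone pair. The forecaster thought that the sulfonyl group would make the ring a slightly better partner for the methyl radical, but that the amino donor would offset part of that benefit. The forecaster argued that the sulfonamide group would have little effect and that nothing at C2 would impede the incoming methyl. It reasoned that dispersion attraction from the large molecule would lower the barrier a little. The barrier should therefore lie slightly below the benzene value. The forming bond should be long at such a transition state.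

In what follows, barriers start from the separate molecules, in gas-phase electronic energy. Both geometries and energies are those of the neural network potential OrbMol v2. This step carries a reaction energy that comes to -20.5 kcal/mol between the isolated, relaxed molecules of both sides. The addition faces a 7.2 kcal/mol barrier. The blind guess of 7.0 kcal/mol for the barrier lies 0.2 kcal/mol under the calculated value. The path began from one starting conformer.

Now the ring bonds at C2. The reactant has C2-C6 at 1.40 Å at the path's reactant end and a C7-C2 distance of 1.37 Å at the reactant end of the path. The optimised product has C2-C6 of length 1.51 Å at the product end of the path and a C7-C2 distance of 1.50 Å at the path's end, beside a C2-C5 distance of 1.54 Å at the product end of the path. The saddle point has C2-C6 at 1.43 Å at the transition state and a C7-C2 distance of 1.40 Å in the transition structure. For the new bond, the same structure shows a C2-C5 distance of 2.21 Å in the transition structure. The guess of 2.30 Å for C2-C5 is 0.09 Å longer than the calculated value. The potential imitates ωB97M-V/def2-TZVPD. A fit to DFT on related steps raised the energy of the separated reactants by four tenths of a kcal/mol.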